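How high is the barrier of this step, `C[C:3](/[CH:11]=[CH:7]\[CH:1]=[C:9](\C=O)[CH:8]=[CH2:6])=[CH2:5]>>C/[C:3]1=[CH:11]/[CH:7]=[CH:1]\[C:9](C=O)=[CH:8]/[CH2:6][CH2:5]1`, and how much does the number depend on the level of theory?

Start with the bonds. C6-C5 forms, and that is the one new bond; nothing breaks as drawn. C3-C5, C6-C8, C7-C11 and C9-C1 drop to a single bond. C8-C9, C1-C7 and C11-C3 rise to a double bond. Now walk along the chain from C5 through C3, C11, C7, C1, C9 and C8 to C6: the new bond joins its two ends, so the product holds an eight-membered ring, with the methyl group on C3 and the formyl group on C9.

As drawn, from left to right, this step is an 8 pi electrocyclic ring closure of an octatetraene. The barrier is counted from the lowest conformer of the tetraene; the reactant end of the computed path is a coiled form of the chain that lies above that conformer, so a height counted from that end is smaller and is not the barrier of the reaction.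

Two things are open, then. How high is the saddle point, and what does the step release or cost overall? A third question comes with them: what do other levels make of the very same structures? The saddle point and the minima on both sides were optimised at B3LYP-D3(BJ)/def2-SVP, and every other level here is a single point on those structures.

For the numbers, what follows is electronic energy at B3LYP-D3(BJ)/def2-SVP in the gas phase, with each barrier counted from the reactant at its lowest located minimum, wherever nothing else is named. The tetraene has to pass a barrier of 8.2 kcal/mol in electronic energy above the reactant at its lowest located minimum at B3LYP-D3(BJ)/def2-SVP in the gas phase. For the step as a whole, the calculation gives a -17.8 kcal/mol reaction energy in electronic energy between the reactant and the product, each at its lowest located minimum at B3LYP-D3(BJ)/def2-SVP in the gas phase.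

Now take another functional and keep the basis set. The structures stay as they are, and only the energy is worked out anew. Here the step has a barrier of 7.3 kcal/mol in electronic energy above the reactant at its lowest located minimum at PBE0-D3(BJ)/def2-SVP//B3LYP-D3(BJ)/def2-SVP in the gas phase. In electronic energy in the gas phase, the change from B3LYP-D3(BJ)/def2-SVP to PBE0-D3(BJ)/def2-SVP//B3LYP-D3(BJ)/def2-SVP moves the barrier, counted from the reactant at its lowest located minimum, by 0.9 kcal/mol: the two values count as about the same. The two ends of the step are separated by a -23.7 kcal/mol reaction energy in electronic energy between the reactant and the product, each at its lowest located minimum at PBE0-D3(BJ)/def2-SVP//B3LYP-D3(BJ)/def2-SVP in the gas phase.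

Next, keep that functional and change the basis set. What happens to the saddle point now? The answer is a barrier of 7.8 kcal/mol in electronic energy above the reactant at its lowest located minimum at PBE0-D3(BJ)/def2-TZVP//B3LYP-D3(BJ)/def2-SVP in the gas phase. In electronic energy in the gas phase, the change from B3LYP-D3(BJ)/def2-SVP to PBE0-D3(BJ)/def2-TZVP//B3LYP-D3(BJ)/def2-SVP moves the barrier, counted from the reactant at its lowest located minimum, by 0.4 kcal/mol: the two values count as about the same. Between the two ends there lies a -21.4 kcal/mol reaction energy in electronic energy between the reactant and the product, each at its lowest located minimum at PBE0-D3(BJ)/def2-TZVP//B3LYP-D3(BJ)/def2-SVP in the gas phase.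

One level remains, and it differs in both functional and basis set. What does it say of the same saddle point? It places there a barrier of 10.2 kcal/mol in electronic energy above the reactant at its lowest located minimum at ωB97X-D/6-311+G(d,p)//B3LYP-D3(BJ)/def2-SVP in the gas phase. In electronic energy in the gas phase, the change from B3LYP-D3(BJ)/def2-SVP to ωB97X-D/6-311+G(d,p)//B3LYP-D3(BJ)/def2-SVP raises the barrier, counted from the reactant at its lowest located minimum, by 2.0 kcal/mol. For the whole step it yields a -22.0 kcal/mol reaction energy in electronic energy between the reactant and the product, each at its lowest located minimum at ωB97X-D/6-311+G(d,p)//B3LYP-D3(BJ)/def2-SVP in the gas phase.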